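Student: How high is the barrier for `CC(N)([CH:6]=[O:3])[CH2:7][CH:1](C)[CH3:5]>>CC1(N)[CH:6]([OH:3])[CH2:7]1.C[CH:1]=[CH2:5]`, and what does its transition state look like?

Tutor: Let me begin with what a forecaster thought on seeing only the drawn structures. The forecaster pictured the aldehyde oxygen as the acceptor of a hydrogen from a methyl group. It reasoned that all the bond changes would happen in one transition state. The forecaster argued that an unactivated methyl group should give up its hydrogen reluctantly. It thought that the released methylene carbon would have to bend sharply toward the carbonyl carbon while its old bond was stretching. The forecaster judged the help from the amino group and from the methyl group on the future alkene to be mild. The forecaster therefore expected a barrier above the usual pericyclic range. The forecaster also reasoned that a three-membered ring in the product should make the product side costly, so that the transition state should resemble the products. It expected the hydrogen to be largely handed over to the oxygen already.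

Now the structures themselves. The reactant is `CC(N)([CH:6]=[O:3])[CH2:7][CH:1](C)[CH3:5]`. O3 is the aldehyde oxygen on C6, and H5 sits on the methyl carbon C5. C5 is bonded to C1, and C1 to the methylene carbon C7. C7 and C6 are both attached to the quaternary carbon that carries the amino group. In the step O3-H5 forms and C5-H5 breaks. C1-C7 breaks, and C1-C5 rises to a double bond, which gives `C=CC`. C7-C6 forms, and C6-O3 drops to a single bond, which gives `CC1(N)CC1O`. The reacting atoms make a ring of six at the transition state.

We need a convention for the energy: the level is ωB97M-V/def2-TZVP//B3LYP-D3(BJ)/def2-SVP in the gas phase and the energies are given in electronic energy, unless something else is named; a barrier is counted from the minimum at the reactant end of the path. The calculation finds a barrier in electronic energy above the minimum at the reactant end of the path at ωB97M-V/def2-TZVP//B3LYP-D3(BJ)/def2-SVP in the gas phase that comes to 85.5 kcal/mol. On the height of the climb, the blind forecast of 58.0 kcal/mol for the barrier in electronic energy above the minimum at the reactant end of the path at ωB97M-V/def2-TZVP//B3LYP-D3(BJ)/def2-SVP in the gas phase was 27.5 kcal/mol too low.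

Next the hydrogen in flight. The optimised saddle point has C5-H5 measuring 1.25 Å at the transition state, against C5-H5 measuring 1.10 Å at the reactant end of the path. The blind forecast of 1.42 Å for C5-H5 at the transition state was 0.17 Å too long. On the oxygen side the same structure shows O3-H5 measuring 1.35 Å, and the finished bond is O3-H5 measuring 0.97 Å at the product end of the path. For this second distance, the blind forecast of 1.15 Å for O3-H5 at the transition state was 0.20 Å too short.

The carbon skeleton comes next, with C1-C7 measuring 2.41 Å and C7-C6 measuring 1.82 Å.

To ask how far each bond has come we need bond orders, and here the bond orders are of Wiberg's kind, in the IAO basis and the charges are IAO charges, at B3LYP-D3(BJ)/def2-SVP. For the two carbon-carbon bonds, C1-C7 has covered 67% of the way to its product bond order at the transition state, and C7-C6 has covered 59% of the way to its product bond order. For the two bonds to hydrogen, C5-H5 has covered 43% of the way to its product bond order, and O3-H5 has covered 38% of the way to its product bond order. Over the whole set, on average the four forming and breaking bonds stand at 52% of their change in bond order. As to where the saddle point lies along the path, the blind forecast that the transition state would be late does not hold: the saddle point is central.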